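`C/[C:6](=[CH:1]/[C:8](CC#N)=[O:3])[O:5][Si:4](C)(C)C`

How high is the barrier for moving the trimethylsilyl group from O5 over to O3, and how much does that number depend on the level of theory?

Let us start with the bonds that have to change. In the reactant, `C/[C:6](=[CH:1]/[C:8](CC#N)=[O:3])[O:5][Si:4](C)(C)C`, Si4 is bonded to O5, and in the product, `C[C:6](/[CH:1]=[C:8](/CC#N)[O:3][Si:4](C)(C)C)=[O:5]`, it is bonded to O3. O3-Si4 forms and O5-Si4 breaks. Those are the only two bonds made or broken, but the chain between the two oxygens has to adjust as well. In the reactant, O5 is bonded to C6, C6 is double-bonded to C1, C1 is bonded to C8, and C8 is double-bonded to O3. Once silicon has moved, the pattern is reversed: C6-O5 rises to a double bond, C1-C6 drops to a single bond, C8-C1 rises to a double bond, and O3-C8 drops to a single bond. The methyl group stays on C6, the cyanomethyl group stays on C8, and the cyano group takes no part.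

Both sides, as drawn, contain one silicon-oxygen bond, one carbon-carbon double bond and one carbon-oxygen double bond. They differ in which carbon carries the carbonyl oxygen. The saddle point and the minima on both sides were optimised at B3LYP-D3(BJ)/def2-SVP in gas phase, and each of the other levels is a single point on those structures. That leaves three open questions. How high is the saddle point above the reactant? How far does that number differ from level to level? And what separates the two sides?

Energies are given in electronic energy at B3LYP-D3(BJ)/def2-SVP in the gas phase, unless something else is named, and a barrier is counted from the reactant at its lowest located minimum.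

Let us take the differences level by level, beginning with the shifts. In electronic energy in the gas phase, the change from B3LYP-D3(BJ)/def2-SVP to M06-2X/def2-TZVP//B3LYP-D3(BJ)/def2-SVP raises the barrier, counted from the reactant at its lowest located minimum, by 2.2 kcal/mol. The next level keeps that basis set and brings in another functional. In electronic energy in the gas phase, the change from B3LYP-D3(BJ)/def2-SVP to PBE0-D3(BJ)/def2-TZVP//B3LYP-D3(BJ)/def2-SVP moves the barrier, counted from the reactant at its lowest located minimum, by 0.2 kcal/mol, which counts as about the same. The third level keeps the basis set once again and changes the functional. In electronic energy in the gas phase, the change from B3LYP-D3(BJ)/def2-SVP to ωB97X-D/def2-TZVP//B3LYP-D3(BJ)/def2-SVP raises the barrier, counted from the reactant at its lowest located minimum, by 2.8 kcal/mol.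

Now you can have the barriers themselves, in the same order of levels. Keeping the structures of the saddle point and of the minima on both sides as B3LYP-D3(BJ)/def2-SVP gave them, the barrier in electronic energy above the reactant at its lowest located minimum in the gas phase is 12.1 kcal/mol at B3LYP-D3(BJ)/def2-SVP, 14.3 kcal/mol at M06-2X/def2-TZVP, 12.3 kcal/mol at PBE0-D3(BJ)/def2-TZVP and 14.9 kcal/mol at ωB97X-D/def2-TZVP.

That leaves the third question, the energy between the two sides, with the levels again in the same order. The calculation opens the series with a reaction energy in electronic energy between the separate, relaxed molecules of the two sides at B3LYP-D3(BJ)/def2-SVP in the gas phase that comes to 2.0 kcal/mol. Next comes a reaction energy in electronic energy between the separate, relaxed molecules of the two sides at M06-2X/def2-TZVP//B3LYP-D3(BJ)/def2-SVP in the gas phase that comes to 2.3 kcal/mol. The third entry is a reaction energy in electronic energy between the separate, relaxed molecules of the two sides at PBE0-D3(BJ)/def2-TZVP//B3LYP-D3(BJ)/def2-SVP in the gas phase that comes to 2.6 kcal/mol. The series closes with a reaction energy in electronic energy between the separate, relaxed molecules of the two sides at ωB97X-D/def2-TZVP//B3LYP-D3(BJ)/def2-SVP in the gas phase that comes to 2.9 kcal/mol.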